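Question: for the step `[H]/N=[C:4](\C)[C:1](=C)[CH:6]=[O:9]>>[H]/N=[C:4](\C)[O:9][CH:6]=[C:1]=C`, how high is the barrier, how long are the two partial bonds at the saddle point, and where along the path does the transition state lie?

The forecaster's first thought on seeing the structures was that this should be a shift of an acyl-like group across a three-atom unit of carbon, carbon and oxygen. The drawn structures say what has to happen. In the reactant `[H]/N=[C:4](\C)[C:1](=C)[CH:6]=[O:9]`, C4 carries the imine nitrogen and a methyl group and is bonded to C1. C1 in turn bears a terminal methylene group and the aldehyde carbon C6, and C6 is doubly bonded to O9. In the product `[H]/N=[C:4](\C)[O:9][CH:6]=[C:1]=C`, C4 sits on O9, and C1 has become the middle carbon of an allene that runs from C6 to the terminal methylene group. The bond C4-O9 forms and the bond C4-C1 breaks. The bond C1-C6 rises to a double bond, and C6-O9 drops to a single bond. The four reacting atoms C4, C1, C6 and O9 make up a ring of four atoms at the transition state.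

The forecaster reasoned that the lone pair on the imine nitrogen could help to stabilise the partially bonded C4. It thought that such help would keep the shift from being strictly forbidden, but it expected the geometry to stay tight and the change in bonding to be large. The forecaster argued that the product side should be unfavourable, because a conjugated enal would be given up for an allene. It reasoned that the new carbon-oxygen bond would recover only part of that cost. From a step that should cost energy, the forecaster inferred that the transition state would be late. It therefore expected the carbon-carbon bond to C4 to be stretched beyond a long single bond, and it expected the carbon-oxygen bond to be the shorter of the two partial bonds. The forecaster assumed that the small ring would force both partial bonds to moderate lengths. For the barrier, it reasoned that a shift of this kind toward an allene should be costly, and it guessed a value accordingly.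

Now to the answer, beginning with the geometry. The bond that is given up starts with C4-C1 measuring 1.50 Å at the reactant end of the path. The optimised saddle point has C4-C1 measuring 1.96 Å at the transition state. On this distance, the forecast of 2.05 Å for C4-C1 was 0.09 Å too long, which counts as a hit. The other partial bond of the ring appears with C4-O9 measuring 1.70 Å, on its way to C4-O9 measuring 1.38 Å at the product end of the path. The blind forecast of 1.90 Å for C4-O9 at the transition state was 0.20 Å too long.

The next question is how far the bonding has changed at that geometry. A convention is needed here: bond orders are Wiberg bond orders in the IAO basis and charges are IAO charges, at B3LYP-D3(BJ)/def2-SVP. The two bonds to the migrating carbon show a bond order of 0.54 for C4-O9 at the transition state and a bond order of 0.47 for C4-C1. The two bonds of the carbon-oxygen backbone show a bond order of 1.37 for C1-C6 and a bond order of 1.43 for C6-O9. Expressed as progress, C4-O9 has covered 56% of the way to its product bond order, and C4-C1 has covered 53% of the way to its product bond order. For the pair, the two forming and breaking bonds have made 55% of their change in bond order on average, and the analysis assigns a synchronicity of 0.97 at the transition state. In addition, along the path the bonds change in one stage. As to the place of the saddle point on the path, the blind forecast that the transition state would be late does not hold: the transition state is central.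

The charges on the migrating carbon and its two partners can be followed as well. The reactant has C4 with a charge of 0.18 e at the reactant end of the path, C1 with a charge of -0.06 e and O9 with a charge of -0.39 e. The saddle point has C4 with a charge of 0.32 e at the transition state, C1 with a charge of -0.17 e and O9 with a charge of -0.31 e.

The energies remain, and they too need a convention: unless something else is named, an energy here is an electronic energy at ωB97M-V/def2-TZVP on geometries from B3LYP-D3(BJ)/def2-SVP in the gas phase, and a barrier is counted from the minimum at the reactant end of the path. Between its two end points the step comes with a reaction energy of 29.2 kcal/mol in electronic energy between the minima at the two ends of the path at ωB97M-V/def2-TZVP//B3LYP-D3(BJ)/def2-SVP in the gas phase. The climb to the four-atom ring is found as a 79.5 kcal/mol barrier in electronic energy above the minimum at the reactant end of the path at ωB97M-V/def2-TZVP//B3LYP-D3(BJ)/def2-SVP in the gas phase. The blind forecast of 42.0 kcal/mol for the barrier in electronic energy above the minimum at the reactant end of the path at ωB97M-V/def2-TZVP//B3LYP-D3(BJ)/def2-SVP in the gas phase was 37.5 kcal/mol too low.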